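The bonds to make and break, by label, in `[CH3:1][OH:7].C/[CH:2]=[N:4]/c1ccc(F)cc1>>[CH2:1]=[O:7].C[CH2:2][NH:4]c1ccc(F)cc1`. As drawn, from left to right, this step is an uncatalysed transfer of two hydrogens from an alcohol to an imine. H1-C2 and H7-N4 have to form; H1-C1 and O7-H7 have to break. Two further bonds change in order: C1-O7 rises to a double bond and C2-N4 drops to a single bond.

The alcohol is methanol. Its carbon, C1, carries three hydrogens, H1 among them, and O7; O7 carries H7. The imine has a methyl group, one hydrogen and the double bond to N4 on C2. N4 carries a six-membered aromatic carbon ring, and the double bond is drawn E, with the methyl group and that ring on opposite sides. Fluorine stands on the ring carbon para to N4, and none of the ring's bonds is among those that change.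

Both moving hydrogens start on methanol and both end on the imine: H1 goes from C1 to C2, H7 from O7 to N4. One hydrogen therefore passes between two carbons, the other from oxygen to nitrogen. The two remaining hydrogens on C1 stay in place, as does the methyl group on C2.

New in the products: formaldehyde, where C1 bears two hydrogens and a double bond to O7, and a secondary amine, where N4 bears the former H7, an ethyl group and the fluorinated ring.

The geometries come from B3LYP-D3(BJ)/def2-SVP; the barriers, electronic energies in the gas phase, count from the separated molecules. -0.1 kcal/mol: by so much this step's barrier moves from M06-2X/def2-TZVP, 29.8 kcal/mol, to ωB97M-V/def2-TZVP, 29.7 kcal/mol. In its class, 62 steps computed alike, the same change comes to -0.2 kcal/mol in the median and to between -0.7 kcal/mol and +0.1 kcal/mol in eight of ten: this step lies inside that span. The class's median move, -0.2 kcal/mol, is small: what counts on a next step of this class computed alike is the allowance: the barrier at M06-2X/def2-TZVP with the median added came within 0.5 kcal/mol of the barrier at ωB97M-V/def2-TZVP in eight of ten or more of these steps. This step's own sum, 29.6 kcal/mol, misses its barrier at ωB97M-V/def2-TZVP by 0.1 kcal/mol: within the allowance; without the median added the miss is 0.1 kcal/mol; this step is itself among the 62 steps counted.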